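How high is the barrier for `C/[C:6](=[N:7]/O)[CH:8](C)[CH:9](C)[NH2:3]>>C/[C:6]([NH:7]O)=[CH:8]/C.[H]/[N:3]=[CH:9]/C`, and how much does that number depend on the level of theory?

N7-H3 has to form, while N3-H3 and C8-C9 have to break. Look at what that means on the structures. In the reactant, N3 carries H3 and is bonded to C9, C9 is bonded to C8, and C8 is bonded to C6, which is double-bonded to N7. The hydroxyl group sits on N7. H3 has to travel from N3 to N7. C9-N3 rises to a double bond, C8-C6 rises to a double bond, and C6-N7 drops to a single bond. One molecule becomes two, `C/C=C(/C)NO` and `[H]/N=C/C`. At the saddle point, the reacting atoms form a ring of six atoms.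

The saddle point and the minima on both sides were optimised at B3LYP-D3(BJ)/def2-SVP. Every other level you meet here is a single point on those geometries. Two questions are open now. How high is the saddle point, and how far apart do the two ends of the path lie? And how much do those numbers differ from one level to the next?

What follows is electronic energy at B3LYP-D3(BJ)/def2-SVP in the gas phase wherever nothing else is named, with each barrier counted from the minimum at the reactant end of the path. For this step, the calculation finds a barrier of 46.4 kcal/mol in electronic energy above the minimum at the reactant end of the path at B3LYP-D3(BJ)/def2-SVP in the gas phase. Beside that barrier stands a reaction energy of 25.3 kcal/mol in electronic energy between the minima at the two ends of the path at B3LYP-D3(BJ)/def2-SVP in the gas phase.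

Now the single points, beginning with the one that keeps the basis set of the optimisation. Here the step has a barrier of 47.2 kcal/mol in electronic energy above the minimum at the reactant end of the path at B3LYP/def2-SVP//B3LYP-D3(BJ)/def2-SVP in the gas phase. The ends of the path are separated by a reaction energy of 23.2 kcal/mol in electronic energy between the minima at the two ends of the path at B3LYP/def2-SVP//B3LYP-D3(BJ)/def2-SVP in the gas phase. Set against B3LYP-D3(BJ)/def2-SVP, B3LYP/def2-SVP//B3LYP-D3(BJ)/def2-SVP moves the barrier, counted from the minimum at the reactant end of the path, by 0.8 kcal/mol, which counts as about the same, both in electronic energy in the gas phase.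

The next single point changes both the functional and the basis set. It gives a barrier of 51.4 kcal/mol in electronic energy above the minimum at the reactant end of the path at M06-2X/def2-TZVP//B3LYP-D3(BJ)/def2-SVP in the gas phase. With it comes a reaction energy of 24.9 kcal/mol in electronic energy between the minima at the two ends of the path at M06-2X/def2-TZVP//B3LYP-D3(BJ)/def2-SVP in the gas phase. Set against B3LYP-D3(BJ)/def2-SVP, M06-2X/def2-TZVP//B3LYP-D3(BJ)/def2-SVP raises the barrier, counted from the minimum at the reactant end of the path, by 5.0 kcal/mol, both in electronic energy in the gas phase.

The remaining single point keeps that basis set and takes another functional. There the step has a barrier of 53.4 kcal/mol in electronic energy above the minimum at the reactant end of the path at ωB97M-V/def2-TZVP//B3LYP-D3(BJ)/def2-SVP in the gas phase. Its ends are separated by a reaction energy of 26.0 kcal/mol in electronic energy between the minima at the two ends of the path at ωB97M-V/def2-TZVP//B3LYP-D3(BJ)/def2-SVP in the gas phase. Set against B3LYP-D3(BJ)/def2-SVP, ωB97M-V/def2-TZVP//B3LYP-D3(BJ)/def2-SVP raises the barrier, counted from the minimum at the reactant end of the path, by 7.1 kcal/mol, both in electronic energy in the gas phase.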